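The drawn structures come first: `O=C(O)CCCCC1=C[C@H]2C[C@@H]([OH:4])[C@H](/C=C/Cc3ccccc3)[C@H]2C1.Cn1cc[n+:6]([C:1](C)=O)c1.C[C:9](=O)[O-:7]>>C[C:1](=O)[O:4][C@@H]1C[C@@H]2C=C(CCCCC(=O)O)C[C@@H]2[C@H]1/C=C/Cc1ccccc1.C[C:9](=O)[OH:7].Cn1cc[n:6]c1`. The substrate carries a secondary hydroxyl group, O4-H4, on one of two fused five-membered rings. An alkenyl side chain that ends in a phenyl ring stands on the neighbouring ring carbon, and the other ring holds a ring alkene with a chain that ends in a carboxylic acid. The acetyl methylimidazolium bears a positive charge and links its acetyl carbon C1 to the ring nitrogen N6. The acetate bears a negative charge, drawn on O7, which is bonded to C9. On the right, O4 is bonded to C1 in an ester, the former H4 is bonded to O7 in acetic acid, and N6 belongs to neutral methylimidazole. Two bonds form, O4-C1 and H4-O7; two break, C1-N6 and O4-H4. What happens here is an acyl transfer from an acyl imidazolium ion to an alcohol, with a carboxylate taking the proton.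

The forecaster had the structures, the bonds that change, the method and the questions, but no number. The forecaster reasoned that in the gas phase the partners would lie together as a tight ion pair. The forecaster expected this stabilised pair to raise the barrier because acetate would have to reorganise to serve as a base. The forecaster argued that the acetyl methylimidazolium should be a very strong acylating agent with an excellent neutral leaving group. It reasoned that partial proton removal would make O4 strongly nucleophilic. The forecaster thought the alkenyl side chain next to the alcohol should add only a little. The forecaster concluded that these opposing effects would leave one figure for the barrier. The forecaster expected O4-C1 to remain long at the transition state compared with a finished ester bond. The forecaster thought that C1-N6 should be long for an amide-type bond because the ring was cationic. It reasoned that this bond should stretch as electron density built on the acyl unit. The forecaster reasoned that proton transfer to acetate should be well advanced and that the oxygen should attack early.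

Both energies and geometries were obtained with a neural network potential named OrbMol v2. The potential imitates ωB97M-V/def2-TZVPD. A small network taught on like steps at the potential's target DFT level adjusted the electronic energies and left the geometries unchanged. The zero is the reactant-side minimum, with gas-phase electronic energy; in that minimum the molecules lie together as a single complex. For the energy of the whole step, the computation returns a reaction energy that comes to -13.3 kcal/mol, between the two end minima, where the products lie together as one complex. The step itself comes out with a 7.2 kcal/mol barrier, and the blind forecast of 13.0 kcal/mol for the barrier lay 5.8 kcal/mol too high. One arrangement and conformer of the partners was followed, and a lower one may exist.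

The geometry is the next question. GFN2-xTB gave the Wiberg bond orders. In the ester, the optimised structure has O4-C1 at 1.36 Å in the path's last minimum. Next comes O4-C1 measuring 1.97 Å at the saddle point; the guess of 1.70 Å for O4-C1 was 0.27 Å too short. The calculation assigns this new linkage an O4-C1 bond order of 0.32.

The proton comes next. The reactant has an O4-H4 distance of 1.01 Å at the path's reactant end, and acetic acid has H4-O7 measuring 0.98 Å at the path's product end. The computed saddle point has O4-H4 of length 1.20 Å at the saddle and H4-O7 measuring 1.20 Å in the transition structure. Its bond orders are an O4-H4 bond order of 0.40 and an H4-O7 bond order of 0.43. On the acetate, the calculation assigns a C9-O7 bond order of 1.33.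

The bond to the leaving nitrogen comes at the close of this account, with a C1-N6 bond order of 0.85. In the reactant, the calculation finds C1-N6 of length 1.46 Å at the path's reactant end. Then comes C1-N6 measuring 1.50 Å at the transition state. The guess of 1.65 Å for C1-N6 turned out 0.15 Å too long. Zero-point energy is left out of the electronic energies, while a hydrogen moves in this step. The path ends with the imidazole off the carbon, and a shallow adduct in between cannot be ruled out at the reference level.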